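Question: for `O=[C:5](CN1C[CH2:1]1)[NH2:2]>>O=[C:5]1CN2C[C@@H:1]21.[NH3:2]`, which bonds change, how far has each come at the saddle point, and how high is the barrier in each direction?

Four bonds change. C5-C1 forms and N2-H1 forms, while C1-H1 breaks and N2-C5 breaks. In the reactant `[NH2:2][C:5](=O)CN1C[CH2:1]1`, C5 is the carbonyl carbon of a primary amide and N2 is its amino nitrogen. A methylene group links C5 to the nitrogen of a three-membered ring, and C1 is a carbon of that ring bearing H1. The products are the bicyclic ketone `O=[C:5]1CN2C[C@H:1]12`, in which the new bond closes a four-membered ring fused to the three-membered one, and ammonia, `[NH3:2]`. The reacting atoms C1, H1, N2 and C5 make up a ring of four atoms at the transition state.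

How long are the four bonds there? For the two breaking bonds the calculation gives C1-H1 measuring 1.09 Å in the reactant as the data set optimised it and N2-C5 measuring 1.36 Å. The saddle point shows 2.27 Å for C5-C1 and 1.11 Å for N2-H1 and 1.72 Å for C1-H1 and 1.67 Å for N2-C5 at the transition state. For the two forming bonds the calculation gives C5-C1 measuring 1.49 Å in the products as the data set optimised them together and N2-H1 measuring 1.03 Å.

How far has each bond come? On the terms used: by bond order is meant the Wiberg bond order in the IAO basis, by charge the IAO charge, at B3LYP-D3(BJ)/def2-SVP on the data set's geometries. For the hydrogen transfer the calculation finds that C1-H1 has made 79% of its change in bond order at the transition state, and N2-H1 has made 71% of its change in bond order. For the two bonds at the carbonyl carbon it finds that N2-C5 has made 43% of its change in bond order, and C5-C1 has made 27% of its change in bond order. Setting the hydrogen transfer beside the ring closure, at the transition state, C1-H1 is further along than C5-C1, and at the transition state, C5-C1 is less advanced than N2-H1. Setting it beside the loss of the amino group, at the transition state, N2-C5 is less advanced than C1-H1.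

What becomes of the charge on the carbon that gives up its hydrogen? The calculation gives C1 with a charge of -0.17 e in the reactant as the data set optimised it, and it gives C1 with a charge of -0.41 e at the transition state beside H1 with a charge of 0.29 e.

Which side does the saddle point look like? By the calculation, on average the four forming and breaking bonds stand at 55% of their change in bond order, and the transition state is central. The motion at the saddle point has a single imaginary frequency of 863i cm-1.

Now the energies, for which the level is B97-D3/def2-mSVP in the gas phase and the energies are given in electronic energy, unless something else is named; a barrier is counted from the reactant as the data set optimised it. The energies at B97-D3/def2-mSVP are those of the data set of Grambow, Pattanaik and Green; the set checked that the motion of the imaginary mode fits the bonds that change and reports no path followed down from the saddle point; bond orders, charges and any energy named at B3LYP-D3(BJ)/def2-SVP are ours, on the data set's geometries. The forward climb comes out as a barrier of 85.2 kcal/mol in electronic energy at B97-D3/def2-mSVP in the gas phase (above the reactant as the data set optimised it). Comparing the two sides, the calculation gives a reaction energy of 35.9 kcal/mol in electronic energy at B97-D3/def2-mSVP in the gas phase (between the two sides as the data set optimised them). For the back reaction the calculation gives a reverse barrier of 49.3 kcal/mol in electronic energy at B97-D3/def2-mSVP in the gas phase (above the products as the data set optimised them together, as one complex).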